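What could the forecaster see, and what was hidden? It had the two drawn structures, `C[C@H]1N[C@:9]1(C)[C:1]#[N:5]` and `[C-]#[N+][C@@]1(C)N[C@@H]1C`, the list of bonds that change, and the question. It had no energy, no length and no frequency from any calculation.

What do the drawings alone say? C9 is a ring carbon of an aziridine. It carries a methyl group and the cyano group, and its ring neighbours are the ring nitrogen and the other ring carbon. In the step C9-C1 breaks and C9-N5 forms, so the cyano group ends up attached through its nitrogen. The three reacting atoms make a three-membered ring at the transition state.

How did the forecaster go on from there? The forecaster pictured C9 bridging the cyano group and held weakly by both of its ends. It reasoned that C9 would have to give up its bond to C1 without yet having a full bond to N5, and it expected this to be costly. The forecaster thought that C9 would take on cationic character in the bridged arrangement. It expected the methyl group and the lone pair of the neighbouring ring nitrogen to ease that charge. The forecaster argued that the small ring would resist flattening at C9, and it judged that the lone pair would be poorly aligned to help. Both partial bonds were expected to be stretched to like lengths, with the breaking one guessed as the slightly shorter of the two. The forecaster reasoned that a bridge so close to symmetric should put the transition state in the middle of the path.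

What has to be known to begin with? The shape of the path: the path runs in one stage. The saddle point on it has a single imaginary frequency of 375i cm-1. How long are the two partial bonds there? The calculation gives 1.85 Å for C9-N5 and 1.79 Å for C9-C1 at the transition state. For reference, the ends of the path have C9-C1 at 1.45 Å at the reactant end of the path and C9-N5 at 1.41 Å at the product end of the path.

How much bonding is left in the bridge? A convention is needed here: the bond orders are of Wiberg's kind, in the IAO basis and the charges are IAO charges, at B3LYP-D3(BJ)/def2-SVP. The calculation finds a C9-N5 bond order of 0.41 at the transition state and a C9-C1 bond order of 0.53. As a measure of position, the two forming and breaking bonds have made 45% of their change in bond order on average. And the charge that was pictured on C9? The calculation puts C9 with a charge of 0.08 e at the reactant end of the path and C9 with a charge of 0.22 e at the transition state.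

How high is the saddle point? Another convention comes in: what follows is electronic energy at M06-2X/def2-TZVP on geometries from B3LYP-D3(BJ)/def2-SVP in the gas phase wherever nothing else is named, with each barrier counted from the minimum at the reactant end of the path. With that settled, the same saddle point gives a barrier in electronic energy above the minimum at the reactant end of the path in the gas phase of 59.2 kcal/mol at B3LYP-D3(BJ)/def2-SVP, 55.3 kcal/mol at ωB97M-V/def2-TZVP and 56.2 kcal/mol at M06-2X/def2-TZVP.

Now the guesses, one at a time. On the forming bond, the blind forecast of 1.98 Å for C9-N5 at the transition state came out 0.13 Å too long, which counts as a hit. On the breaking bond, the forecast of 1.92 Å for C9-C1 came out 0.13 Å too long, which counts as a hit. On the place of the saddle point along the path, the blind forecast that the transition state would be central holds: this is a central transition state. On the height, the blind forecast of 55.0 kcal/mol for the barrier in electronic energy above the minimum at the reactant end of the path at M06-2X/def2-TZVP//B3LYP-D3(BJ)/def2-SVP in the gas phase came out 1.2 kcal/mol too low, which counts as a hit.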